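The bonds to be made are read from the drawn reaction, `[CH:9]#[N+:6][NH-:7].C1CC1[C:4]#[CH:2]>>C1CC1[c:4]1[nH:7][n:6][cH:9][cH:2]1`: C9-C2 and N7-C4 form, and no link between atoms is severed. As drawn, from left to right, this step is a 1,3-dipolar cycloaddition of a nitrile imine to an alkyne.

The nitrile imine, `[CH:9]#[N+:6][NH-:7]`, is a chain of three heavy atoms. C9 carries one hydrogen and is joined to N6 by a triple bond. N6 bears a formal positive charge, carries no hydrogen and is joined by a single bond to N7. N7 bears a formal negative charge and one hydrogen. The chain has no substituent beyond these two hydrogens. The alkyne, `[CH:2]#[C:4]C1CC1`, is terminal: C2 carries one hydrogen and is joined by a triple bond to C4, and C4 carries a cyclopropyl group, a ring of three carbons with no bond change as drawn. The new bonds join the two ends of the chain to the two alkyne carbons: C9, at one end, bonds to the hydrogen-bearing C2, and N7, at the other end, bonds to the substituted C4.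

The product, `[cH:9]1[cH:2][c:4](C2CC2)[nH:7][n:6]1`, is a neutral five-membered ring of C4, N7, N6, C9 and C2, and the formal charges of the nitrile imine are gone. In a drawing of this ring with alternating bonds, C9-N6 drops to a double bond and C2-C4 drops to a double bond, while N6-N7 is a single bond, as it is in the reactant. N7 bears its hydrogen, C9 and C2 one hydrogen each, and C4 the cyclopropyl group.

Geometries from B3LYP-D3(BJ)/def2-SVP; on them electronic energies in the gas phase, barriers from the separated molecules. Between B3LYP-D3(BJ)/def2-SVP and B3LYP-D3(BJ)/def2-TZVP this step's barrier moves by +1.9 kcal/mol: from 6.9 kcal/mol to 8.8 kcal/mol. That move has a median of +2.5 kcal/mol in its class (103 steps computed alike) and runs from +2.0 kcal/mol to +3.6 kcal/mol in eight of ten: this step lies under the lower end of that span. What to allow for on a next step of this class computed alike: 1.1 kcal/mol around the barrier at B3LYP-D3(BJ)/def2-SVP with the class's median added, as in eight of ten or more of these steps. For this step the sum is 9.4 kcal/mol and the barrier at B3LYP-D3(BJ)/def2-TZVP 8.8 kcal/mol: 0.6 kcal/mol apart, within the allowance; that allowance is the span's longer side: a step can lie beyond the nearer end of the span and within the allowance; with nothing added the two barriers lie 1.9 kcal/mol apart; this step is one of the 103 steps counted.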